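A: The forecaster looked at `Fc1ccccc1-c1cnc[c:9]([N:1]=[N+:3]=[N-:4])[n:2]1>>Fc1ccccc1-c1cnc[c:9]2[n:1][n:3][n:4][n:2]12` and reasoned that the lone pair of the ring nitrogen N2 would add to the terminal azide nitrogen N4.

B: Read the drawing for me before we go on.

A: The azide sits on C9, and C9 is bonded to N2. N2 is also bonded to the carbon that carries the fluorophenyl group. One bond forms, N2-N4. The product has a five-membered ring fused to the six-membered ring.

B: The step drawn here, read from left to right, is an azide-tetrazole ring closure.

A: Yes, that is the step in front of us.

B: What cost did the forecaster see in that closure?

A: It reasoned that N2 belonged to an electron-poor pyrazine ring. Its lone pair should be less available than that of a pyridine, and that should raise the cost. The forecaster also expected the ring to give up some stabilization on closing.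

B: And on the other side of the ledger?

A: The forecaster judged the terminal azide nitrogen to be quite electrophilic. It assumed that the two reacting atoms would start close to each other, so that no large distortion would be needed. The fluorophenyl group was expected to be a spectator. The forecaster inferred a figure for the barrier from these two sides.

B: What of the transition state?

A: The forecaster expected a nearly balanced energy change, with the new sigma bond offset by what the azide and the ring would give up. It reasoned that the transition state would then lie midway along the path. The forming N2-N4 bond should stay longer than the finished single bond, and it should be much shorter than a van der Waals contact. The forecaster guessed a length for it on those terms.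

B: Now the calculation. What kind of path does it trace?

A: The path runs in one stage, and the saddle point carries a single imaginary frequency of 305i cm-1.

B: How high does it climb?

A: First the convention for the energies: unless something else is named, barriers are counted from the minimum at the reactant end of the path and given in electronic energy, in the gas phase, at ωB97M-V/def2-TZVP//B3LYP-D3(BJ)/def2-SVP.

B: Does a surrounding continuum move the climb?

A: At B3LYP-D3(BJ)/def2-SVP, in electronic energy, a conductor-like polarizable continuum model of acetonitrile in place of the gas phase lowers the barrier, counted from the reactant at its lowest located minimum, by 1.1 kcal/mol. Beside it, at B3LYP-D3(BJ)/def2-SVP, in electronic energy, the SMD (solvation model based on density) continuum model of acetonitrile in place of the gas phase lowers the barrier, counted from the reactant at its lowest located minimum, by 1.9 kcal/mol. The second medium comes next: at B3LYP-D3(BJ)/def2-SVP, in electronic energy, a conductor-like polarizable continuum model of toluene in place of the gas phase moves the barrier, counted from the reactant at its lowest located minimum, by 0.6 kcal/mol: the two values count as about the same. The last of the four: at B3LYP-D3(BJ)/def2-SVP, in electronic energy, the SMD (solvation model based on density) continuum model of toluene in place of the gas phase lowers the barrier, counted from the reactant at its lowest located minimum, by 1.2 kcal/mol.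

B: And the climb itself, across the methods?

A: With the saddle point and the minima on both sides kept as optimised at B3LYP-D3(BJ)/def2-SVP, the barrier in electronic energy above the minimum at the reactant end of the path in the gas phase comes to 21.7 kcal/mol at B3LYP-D3(BJ)/def2-SVP, 19.3 kcal/mol at B3LYP/6-31G(d), 23.8 kcal/mol at M06-2X/def2-TZVP, 20.2 kcal/mol at PBE0-D3(BJ)/def2-TZVP and 20.6 kcal/mol at ωB97M-V/def2-TZVP. The blind forecast of 24.0 kcal/mol for the barrier in electronic energy above the minimum at the reactant end of the path at ωB97M-V/def2-TZVP//B3LYP-D3(BJ)/def2-SVP in the gas phase came out 3.4 kcal/mol too high.

B: What separates the two ends of the path?

A: The calculation has a reaction energy that comes to -1.7 kcal/mol in electronic energy between the minima at the two ends of the path at ωB97M-V/def2-TZVP//B3LYP-D3(BJ)/def2-SVP in the gas phase.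

B: Now the forming bond.

A: The optimised structures have N2-N4 at 1.35 Å at the product end of the path and N2-N4 at 1.93 Å at the transition state. The forecast of 2.00 Å for N2-N4 came out 0.07 Å too long, which counts as a hit.

B: What happens to the charges on the two reacting nitrogens?

A: One definition comes first: by bond order is meant the Wiberg bond order in the IAO basis, by charge the IAO charge, at B3LYP-D3(BJ)/def2-SVP. The pair of values at the ring end is N2 with a charge of -0.31 e at the reactant end of the path and N2 with a charge of -0.16 e at the transition state. The pair at the azide end is N4 with a charge of -0.13 e at the reactant end of the path and N4 with a charge of -0.09 e at the transition state.

B: How far have the bonds come at the saddle point?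

A: The computed structure has N2-N4 with a bond order of 0.50, C9-N1 with a bond order of 1.21 and N3-N4 with a bond order of 2.05. N2-N4 has made 40% of its change in bond order. The blind forecast that the transition state would be central holds: the saddle point is central.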